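We start with what the forecaster could see: the structures, the bonds that change, the level and the medium. It had no length, no energy and no bond order from the calculation. Here is the step as we draw it on the board: `CC1(C)C[C@H:3]2[N:7]=[N:8][C@:2]1(C)[N:5]=[N:4]2>>CC1(C)C[CH:3]=[N:7][N:8]=[C:2]1C.[N:4]#[N:5]`.

As drawn, from left to right, this step is a retro-Diels-Alder loss of dinitrogen from the bicyclic adduct of an azine and an alkene.

We take it slowly, and we keep to what the drawing says before anyone touches a number. N4 and N5 form one bridge between C3 and C2, and N7 and N8 form the other. C2 carries a methyl group and is joined to the carbon with two methyl groups, while C3 carries one hydrogen. C2-N5 and N4-C3 break, and N4 and N5 leave as dinitrogen. C3-N7 rises to a double bond, C2-N8 rises to a double bond and N7-N8 drops to a single bond. The organic product is `CC1=NN=CCC1(C)C`, and the other fragment is `N#N`.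

Now the forecaster's reasoning. The forecaster reasoned that the triple bond of dinitrogen and the conjugated ring should make the step strongly exothermic. It inferred that a conjugated product should bring the barrier below that of a saturated bicyclic relative. The forecaster reasoned that the methyl group on C2 and the two methyl groups next door should loosen C2-N5 more easily than N4-C3. The forecaster expected C2-N5 to be somewhat longer than N4-C3 at the transition state. The forecaster argued that both bonds must stretch substantially before the nitrogen-nitrogen triple bond can develop. It pictured a central transition state for that reason.

Three questions go up on the board: how long the two breaking bonds are at the transition state, how far the change has come there, and how high the climb is. We hand them to the calculation in that order.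

We begin at the reactant end of the path, with C2-N5 measuring 1.48 Å at the reactant end of the path and N4-C3 measuring 1.47 Å. On to the saddle point, where the optimised structure has C2-N5 measuring 1.83 Å at the transition state. The forecast of 2.10 Å for C2-N5 is 0.27 Å longer than the calculated value. On the C3 side the structure has N4-C3 measuring 1.80 Å. The forecast of 1.98 Å for N4-C3 is 0.18 Å longer than the calculated value. Side by side, C2-N5 at the transition state, 1.83 Å, and N4-C3, 1.80 Å, are about the same.

How far has the bonding changed at that point? The bond orders are of Wiberg's kind, in the IAO basis and the charges are IAO charges, at B3LYP-D3(BJ)/def2-SVP. The two breaking bonds stand at a bond order of 0.55 for C2-N5 at the transition state and a bond order of 0.57 for N4-C3. The departing nitrogens show a bond order of 2.34 for N5-N4. The ring carries a bond order of 1.26 for C2-N8, a bond order of 1.27 for C3-N7 and a bond order of 1.54 for N7-N8. Expressed as progress, C2-N5 stands at 43% of its change in bond order, and N4-C3 stands at 42% of its change in bond order. C2-N5 and N4-C3 are about equally far along at the transition state. Along the path C2-N5 and N4-C3 change together, and along the path the bonds change in one stage. The two breaking bonds have made 42% of their change in bond order on average at the transition state. The blind forecast that the transition state would be central holds: the saddle point is central.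

We look at the charges next, each atom at both points. The first departing nitrogen carries -0.12 e on N5 at the reactant end of the path and -0.06 e on N5 at the transition state. Its partner carries -0.11 e on N4 at the reactant end of the path and -0.05 e on N4 at the transition state. On the bridgehead carbons we read 0.14 e on C2 at the reactant end of the path and 0.16 e on C2 at the transition state. The other bridgehead has 0.02 e on C3 at the reactant end of the path and 0.02 e on C3 at the transition state.

The energies remain. Energies are given in electronic energy at ωB97M-V/def2-TZVP//B3LYP-D3(BJ)/def2-SVP in the gas phase, unless something else is named, and a barrier is counted from the reactant at its lowest located minimum. The overall balance of the step is a reaction energy of -35.9 kcal/mol in electronic energy between the separate, relaxed molecules of the two sides at ωB97M-V/def2-TZVP//B3LYP-D3(BJ)/def2-SVP in the gas phase.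

Does a surrounding continuum touch the climb? Going from the gas phase to the SMD (solvation model based on density) continuum model of toluene at B3LYP-D3(BJ)/def2-SVP, in electronic energy, moves the barrier, counted from the reactant at its lowest located minimum, by 0.3 kcal/mol, which counts as about the same. Going from the gas phase to the SMD (solvation model based on density) continuum model of acetonitrile at B3LYP-D3(BJ)/def2-SVP, in electronic energy, moves the barrier, counted from the reactant at its lowest located minimum, by 0.4 kcal/mol, which counts as about the same.

Then the height of the climb itself, across the methods. Keeping the structures of the saddle point and of the minima on both sides as B3LYP-D3(BJ)/def2-SVP gave them, the barrier in electronic energy above the reactant at its lowest located minimum in the gas phase is 9.8 kcal/mol at B3LYP-D3(BJ)/def2-SVP, 9.4 kcal/mol at B3LYP/6-31G(d), 13.3 kcal/mol at PBE0-D3(BJ)/def2-SVP, 12.3 kcal/mol at PBE0-D3(BJ)/def2-TZVP and 12.6 kcal/mol at ωB97M-V/def2-TZVP. The blind forecast of 23.0 kcal/mol for the barrier in electronic energy above the reactant at its lowest located minimum at ωB97M-V/def2-TZVP//B3LYP-D3(BJ)/def2-SVP in the gas phase lies 10.4 kcal/mol over the calculated value.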